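`C/[C:9](c1cccc(C(F)(F)F)c1)=[S+:8]\[O-:3].FC(F)(F)[C:5]#[CH:6]`

Study notes: one saddle point, several barriers.

Start with the two partners. In the sulfine, C9 carries a methyl group and a phenyl ring with a trifluoromethyl group in the meta position, and it is double-bonded to S8, which carries O3. As drawn, S8 has the formal positive charge and O3 the formal negative one. In the alkyne, C5 carries a trifluoromethyl group of its own and C6 carries a hydrogen. The whole change as drawn: `C/[C:9](c1cccc(C(F)(F)F)c1)=[S+:8]\[O-:3].FC(F)(F)[C:5]#[CH:6]>>C[C@@:9]1(c2cccc(C(F)(F)F)c2)[S:8][O:3][CH:6]=[C:5]1C(F)(F)F`.

Reading the two sides against each other, two bonds form, C9-C5 and O3-C6, and the product has a ring of five atoms: C9, S8, O3, C6 and C5. C9-S8 drops to a single bond. C5-C6 is drawn triple on the left and double on the right. As drawn, from left to right, this step is a 1,3-dipolar cycloaddition of a sulfine (a thiocarbonyl oxide) to an alkyne.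

Now the questions for these notes. How high is the barrier of this step? Counted from what? How far does the number move on the same structures when the energy method changes? And what do the solvent models do to it?

One convention to fix: the level is ωB97M-V/def2-TZVP//B3LYP-D3(BJ)/def2-SVP in the gas phase and the energies are given in electronic energy, unless something else is named; a barrier is counted from the separated molecules. Counted that way, the step has a 17.3 kcal/mol barrier in electronic energy above the separated molecules at ωB97M-V/def2-TZVP//B3LYP-D3(BJ)/def2-SVP in the gas phase.

That zero is one of two. The calculation also has a 23.9 kcal/mol barrier in electronic energy above the complex of the two partners at ωB97M-V/def2-TZVP//B3LYP-D3(BJ)/def2-SVP in the gas phase.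

How far apart do the two zeros lie? Counted from the complex of the two partners the barrier in electronic energy at B3LYP-D3(BJ)/def2-SVP in the gas phase is 9.8 kcal/mol higher than counted from the separated molecules. Keep basis-set superposition in mind: with a double-zeta basis, partners that sit close use each other's basis functions, so the complex and the saddle point both come out a few kcal/mol too low relative to the separated molecules.

Next comes the energy method itself. Keeping the structures of the saddle point and of the minima on both sides as B3LYP-D3(BJ)/def2-SVP gave them, the barrier in electronic energy above the separated molecules in the gas phase is 6.8 kcal/mol at B3LYP-D3(BJ)/def2-SVP, 18.6 kcal/mol at M06-2X/def2-TZVP, 15.6 kcal/mol at PBE0-D3(BJ)/def2-TZVP and 17.3 kcal/mol at ωB97M-V/def2-TZVP. Two of those gaps are worth writing out in full. Set against B3LYP-D3(BJ)/def2-SVP, M06-2X/def2-TZVP//B3LYP-D3(BJ)/def2-SVP raises the barrier, counted from the separated molecules, by 11.8 kcal/mol, both in electronic energy in the gas phase. Set against B3LYP-D3(BJ)/def2-SVP, PBE0-D3(BJ)/def2-TZVP//B3LYP-D3(BJ)/def2-SVP raises the barrier, counted from the separated molecules, by 8.8 kcal/mol, both in electronic energy in the gas phase.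

Solvent comes last, with two continuum models for each of two solvents. Start with the first solvent, where going from the gas phase to a conductor-like polarizable continuum model of acetonitrile at B3LYP-D3(BJ)/def2-SVP, in electronic energy, raises the barrier, counted from the separated molecules, by 3.3 kcal/mol. Its second model comes next: going from the gas phase to the SMD (solvation model based on density) continuum model of acetonitrile at B3LYP-D3(BJ)/def2-SVP, in electronic energy, raises the barrier, counted from the separated molecules, by 2.7 kcal/mol. Then the other solvent, where going from the gas phase to a conductor-like polarizable continuum model of toluene at B3LYP-D3(BJ)/def2-SVP, in electronic energy, raises the barrier, counted from the separated molecules, by 1.7 kcal/mol. Its second model again: going from the gas phase to the SMD (solvation model based on density) continuum model of toluene at B3LYP-D3(BJ)/def2-SVP, in electronic energy, raises the barrier, counted from the separated molecules, by 1.8 kcal/mol.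

Where does the step lead? The step has a reaction energy in electronic energy between the minima at the two ends of the path at ωB97M-V/def2-TZVP//B3LYP-D3(BJ)/def2-SVP in the gas phase that comes to -48.1 kcal/mol. The same path has a reaction energy in electronic energy between the minima at the two ends of the path at B3LYP-D3(BJ)/def2-SVP in the gas phase that comes to -55.6 kcal/mol.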